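`CC(C)/[CH:1]=[S+:5]/[O-:2].C1CC1[CH:3]=[CH2:9]>>CC(C)[C@@H:1]1[S:5][O:2][C@H:3](C2CC2)[CH2:9]1`

`CC(C)/[CH:1]=[S+:5]/[O-:2].Clc1cccc([CH:3]=[CH2:9])c1>>CC(C)[C@H:1]1[S:5][O:2][C@@H:3](c2cccc(Cl)c2)[CH2:9]1`

The two reactions shown share their class: either one, taken from left to right as drawn, is a 1,3-dipolar cycloaddition of a sulfine (a thiocarbonyl oxide) to an alkene.

The cyclopropyl member and the 3-chlorophenyl member have the same sulfine on the left-hand side. In it, C1 carries an isopropyl group and one hydrogen and is double-bonded to S5, and S5 is bonded to O2, with a formal positive charge on S5 and a formal negative charge on O2. Beside the sulfine stands an alkene whose double bond joins the substituted carbon C3 to the methylene carbon C9. The right-hand side of each reaction is one neutral molecule, a five-membered ring that runs through C1, S5, O2, C3 and C9 and closes back to C1, with C1 and C3 drawn as stereocentres. Two bonds are new in this ring: C1-C9 forms between the sulfine carbon and the methylene end, and O2-C3 forms between the oxygen and the substituted alkene carbon. C1-S5 drops to a single bond, C9-C3 drops to a single bond, and the formal charges are gone.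

The one group that changes stands on C3. In the cyclopropyl member it is a three-membered carbon ring, joined to C3 through one of its carbons. In the 3-chlorophenyl member it is a benzene ring joined to C3 through one ring carbon, with the chlorine atom meta to that junction. On the left-hand side this group sits directly on an alkene carbon; on the right-hand side it sits on the ring atom C3, bonded to O2 and C9, and so again directly on an atom whose bonds change.

Neither the kind of energy nor the medium changes: each number is an electronic reaction energy in the gas phase; the four numbers rest on the structures optimised at B3LYP-D3(BJ)/def2-SVP; lower means further towards the negative; at 1.0 kcal/mol or less apart, two reaction energies are too close to call; both reaction energies are defined alike: the difference between the separate, relaxed molecules of the two sides, with the left-hand side subtracted.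

At B3LYP/def2-SVP, -38.0 kcal/mol is computed as the reaction energy of the cyclopropyl member, -34.1 kcal/mol as that of the 3-chlorophenyl member: a difference of 3.9 kcal/mol, and the cyclopropyl member lies lower.

The cyclopropyl member's reaction energy at B3LYP-D3(BJ)/def2-SVP amounts to -45.9 kcal/mol, the 3-chlorophenyl member's to -43.6 kcal/mol: a difference of 2.3 kcal/mol, and the cyclopropyl member lies lower.

The 3-chlorophenyl member's reaction energy less the cyclopropyl member's equals the energy of an exchange on paper, in which the 3-chlorophenyl member's reaction runs forwards and the cyclopropyl member's backwards.

Putting B3LYP-D3(BJ)/def2-SVP in place of B3LYP/def2-SVP shifts the cyclopropyl member's reaction energy by -7.9 kcal/mol and the 3-chlorophenyl member's by -9.5 kcal/mol; with its sign, the difference is +3.9 kcal/mol before and +2.3 kcal/mol after the change, 1.6 kcal/mol apart.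

Within the class (480 counted pairs from 376 reactions), 0.5 kcal/mol is the median size of a difference's change, 9.4 kcal/mol that of a reaction energy's shift; in eight pairs out of ten the change is 1.2 kcal/mol or less; 372 pairs can be ranked at B3LYP/def2-SVP, and at B3LYP-D3(BJ)/def2-SVP the ranking is unchanged in 347, reversed in none and lost, as too close, in 25; this pair was itself counted.

If the pair is a new one of this class, the difference at B3LYP/def2-SVP serves as the estimate at B3LYP-D3(BJ)/def2-SVP, to within 1.2 kcal/mol eight times out of ten; in 347 of the 372 ranked pairs the lower member stays the same; for a single reaction energy the median shift is 9.4 kcal/mol, two times the difference's 0.5 kcal/mol or more; the counts compare one setting with the other and give no verdict on either level.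

This pair's own difference changes by 1.6 kcal/mol between the two settings, outside the rule's 1.2 kcal/mol; and the cyclopropyl member keeps the lower reaction energy from B3LYP/def2-SVP to B3LYP-D3(BJ)/def2-SVP.

How often such an estimate holds was counted on some computed cases of the class; for further cases it may hold less often.

Oxidised sulfur needs a larger basis than def2-SVP. With the geometries unchanged, a better level, ωB97M-V/def2-TZVP, gives reaction energies of -37.3 kcal/mol for the cyclopropyl member and -35.9 kcal/mol for the 3-chlorophenyl member.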